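`CS(=O)(=O)[N:1]=[N+:8]=[N-:6].C/[CH:2]=[CH:4]/OC(F)(F)F`

The one change between the two reactions sits on N1 of the azide: `CS(=O)(=O)N=[N+]=[N-]` carries a methylsulfonyl group there and `COCN=[N+]=[N-]` a methoxymethyl group, while the alkene `C/C=C/OC(F)(F)F` stays as it is. The methylsulfonyl case as drawn is `CS(=O)(=O)[N:1]=[N+:8]=[N-:6].C/[CH:2]=[CH:4]/OC(F)(F)F>>CS(=O)(=O)[N:1]1[N:8]=[N:6][C@H:4](OC(F)(F)F)[C@H:2]1C`, and the methoxymethyl case differs from it in that group alone. Two bonds form, N1-C2 and N6-C4, closing a ring of five atoms. The group therefore stands directly on an atom that gains a bond, and N6, two bonds away from N1, gains the other one.

What does this change do to the barrier? Do the two transition states differ at N1-C2, the bond at the substituted atom, or at N6-C4? Where does charge sit on the reacting atoms, and where does each step end?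

For the energies, unless the sentence names something else, read every energy as electronic energy at ωB97M-V/def2-TZVP on geometries from B3LYP-D3(BJ)/def2-SVP in the gas phase and every barrier as measured from the separated molecules. Going from the methylsulfonyl member to the methoxymethyl member raises the barrier in electronic energy above the separated molecules at ωB97M-V/def2-TZVP//B3LYP-D3(BJ)/def2-SVP in the gas phase by 1.3 kcal/mol, from 22.9 kcal/mol to 24.2 kcal/mol.

Now the two transition states, beginning at the atom that bears the group. For charges and for the progress of the bonds, bond orders are Wiberg bond orders in the IAO basis and charges are IAO charges, at B3LYP-D3(BJ)/def2-SVP. At the substituted atom, the charge on N1 at the transition state of the methylsulfonyl member, -0.47 e, is more negative than that at the transition state of the methoxymethyl member, -0.23 e. N1 forms its new bond to an alkene carbon, and at that carbon the calculation has C2 with a charge of -0.09 e at the transition state of the methylsulfonyl member beside C2 with a charge of -0.11 e at the transition state of the methoxymethyl member. The other reacting end of the azide comes next: the charge on N6 at the transition state of the methoxymethyl member, -0.18 e, is more negative than that at the transition state of the methylsulfonyl member, -0.14 e.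

How far have the new bonds come, and what of the second alkene carbon? The two members are about the same in the share of its change in bond order that N1-C2 has made, the share of its change in bond order that N6-C4 has made and the charge on C4, all at the transition state. Within the methoxymethyl case, N6-C4 and N1-C2 are about equally far along at the transition state of the methoxymethyl member. As for the place of the saddle point on the path, the transition state is early in both members.

The step ends in the rings `C[C@@H]1[C@@H](OC(F)(F)F)N=NN1S(C)(=O)=O` and `COCN1N=N[C@H](OC(F)(F)F)[C@H]1C`, and for these ends the reaction energy in electronic energy between the separate, relaxed molecules of the two sides at ωB97M-V/def2-TZVP//B3LYP-D3(BJ)/def2-SVP in the gas phase for the methylsulfonyl member, -29.5 kcal/mol, is higher than that for the methoxymethyl member, -33.7 kcal/mol. Beside the first pair of barriers stands a second: the barrier in electronic energy above the separated molecules at B3LYP-D3(BJ)/def2-SVP in the gas phase for the methylsulfonyl member, 14.9 kcal/mol, is lower than that for the methoxymethyl member, 16.4 kcal/mol.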